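Start with what sits on the reacting atoms of `C[C:7]#[N+:5][N-:4]c1ccccc1`: a methyl group on C7 and a phenyl ring on N4, with N5 standing between C7 and N4 and carrying no group of its own. In `CC(=O)[C:9]#[CH:6]`, the alkyne carbon C9 carries an acetyl group and the other alkyne carbon, C6, carries a hydrogen. The right side of the step is `CC(=O)[c:9]1[n:4](-c2ccccc2)[n:5][c:7](C)[cH:6]1`. As drawn, from left to right, this step is a 1,3-dipolar cycloaddition of a nitrile imine to an alkyne. The nitrile imine is drawn with a triple bond between C7 and N5, a formal plus charge on N5 and a formal minus charge on N4. Its partner is a small ketone with a terminal alkyne, in which a triple bond joins C6 and C9 and the carbonyl carbon is attached directly to C9. The product carries no formal charges. Its core is a pyrazole, a five-membered ring with two neighbouring nitrogen atoms. Two new bonds appear on the product side. C7-C6 forms between the methyl-bearing carbon of the nitrile imine and the hydrogen-bearing alkyne carbon. N4-C9 forms between the phenyl-bearing nitrogen and the acetyl-bearing alkyne carbon. The phenyl ring and the acetyl group stand on neighbouring ring atoms, N4 and C9, and the methyl group stands on C7, with N5 on one side and C6 on the other. Neither starting molecule loses an atom, and no pair of bonded atoms comes apart. The triple bonds between C7 and N5 and between C6 and C9 have no counterpart on the right, where each of those pairs is a neighbouring pair in the ring. By reaction energy is meant the difference between the separate, relaxed molecules of the two sides; one set of geometries, optimised at B3LYP-D3(BJ)/def2-SVP, serves both levels; the energies are electronic, in the gas phase. This step's reaction energy reads -105.8 kcal/mol at M06-2X/def2-TZVP and -110.8 kcal/mol at ωB97M-V/def2-TZVP; that is a shift of -5.0 kcal/mol. Over 384 counted steps of this class, shifts run from -5.1 kcal/mol to -3.1 kcal/mol in eight cases of ten, with a median of -4.0 kcal/mol; this step is among those counted and lies inside that span. For a further step of this class, the class's rule gives that step's reaction energy at ωB97M-V/def2-TZVP as the one at M06-2X/def2-TZVP less 4.0 kcal/mol, usually to within 1.1 kcal/mol, as far as that span reaches from the median; what the margin covers is the shift's spread among the counted steps, not the error of either level. Applied to this step, the rule turns -105.8 kcal/mol into -109.8 kcal/mol (less 4.0 kcal/mol); the value computed at ωB97M-V/def2-TZVP is -110.8 kcal/mol, a gap of 1.0 kcal/mol, inside the margin.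

How often such an estimate holds was counted on some computed cases of the class; for further cases it may hold less often.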